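I begin with what the forecaster could see: the two drawn structures, the list of bonds that change, and the question. It saw no number of any kind.

Here is the reaction as drawn: `C/[C:6](N)=[CH:1]/[C:7](N)=[CH:2]\C>>C[C@:6]1(N)[C@@H:1]2[C@:7]1(N)[C@H:2]2C`. I read the reactant myself. C6 is double-bonded to C1. C1 is single-bonded to C7. C7 is double-bonded to C2. C6 carries a methyl group and an amino group. C7 carries an amino group. C2 carries a methyl group. I commit to that and go on to the product. There C7-C6 forms and C1-C2 forms. Between the two drawings, C6-C1 drops to a single bond, and C7-C2 drops to a single bond. Four carbons, two new bonds, two three-membered rings that share one edge. The reacting atoms make a ring of four at the saddle point.

Now the forecaster's reasoning. The forecaster pictured a closure of two double bonds onto each other, and it thought this mode of closing would be costly. It reasoned that each amino group steadies the diene, so that giving up the conjugation should add to the cost. From this it expected a high barrier. The forecaster judged the product to be much less stable than the reactant, and it concluded that the transition state should therefore be late. On the two new bonds, the forecaster argued that the two amino-bearing carbons would repel each other through their nitrogen lone pairs. It expected the C7-C6 contact to be the long one at the transition state. It expected the C1-C2 contact to be the short one, since to the forecaster these were the less substituted carbons.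

That is the forecast. Next, the geometry. I ask how close the two pairs of atoms stand at the saddle point. The calculation gives 1.68 Å for C7-C6 and 2.17 Å for C1-C2 at the transition state. A word on terms comes next: by bond order is meant the Wiberg bond order in the IAO basis, by charge the IAO charge, at B3LYP-D3(BJ)/def2-SVP on the data set's geometries. On the shares of change: C7-C6 has made 71% of its change in bond order at the transition state, and C1-C2 has made 72% of its change in bond order. The calculation also gives a synchronicity of 0.99 at the transition state.

Now I need energies. The convention is this: what follows is electronic energy at B3LYP-D3/TZVP in the gas phase wherever nothing else is named, with each barrier counted from the reactant as the data set optimised it on its own. Bond orders and charges are ours, at B3LYP-D3(BJ)/def2-SVP on the geometries of the RGD1 data set; the energies are that set's own, at B3LYP-D3/TZVP; the set assigned the saddle point to this reaction with a trained classifier, and it reports no path followed from it at a DFT level. How high is the climb? The calculation gives a barrier in electronic energy at B3LYP-D3/TZVP in the gas phase (above the reactant as the data set optimised it on its own) that comes to 88.6 kcal/mol. How do the two sides compare? The calculation gives a 46.8 kcal/mol reaction energy in electronic energy at B3LYP-D3/TZVP in the gas phase (between the molecules of the two sides, each as the data set optimised it on its own). And the way back? The calculation gives a reverse barrier in electronic energy at B3LYP-D3/TZVP in the gas phase (above the product as the data set optimised it on its own) that comes to 41.8 kcal/mol.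

I take the verdicts one at a time. On the barrier: the blind forecast of 42.0 kcal/mol for the barrier in electronic energy at B3LYP-D3/TZVP in the gas phase (above the reactant as the data set optimised it on its own) was 46.6 kcal/mol too low. On the bond between the amino-bearing carbons: the blind forecast of 2.35 Å for C7-C6 at the transition state was 0.67 Å too long. On the other new bond: the forecast of 1.98 Å for C1-C2 was 0.19 Å too short. On the position of the saddle point: the blind forecast that the transition state would be late holds: this is a late transition state.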